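The reactant end of the path holds two partners, `C#CCOC(=O)OC` and `CBC`. In the labelled form `COC(=O)OC[C:4]#[CH:7]`, a terminal carbon-carbon triple bond joins C4 and C7: C7 bears one hydrogen, and C4 is joined to the methylene carbon of the carbonate side chain. In the labelled form `C[BH:2]C`, boron B2 has three neighbours, two methyl carbons and the hydrogen H2. The whole change is drawn as `COC(=O)OC[C:4]#[CH:7].C[BH:2]C>>COC(=O)OC/[CH:4]=[CH:7]/[B:2](C)C`. As drawn, from left to right, this step is a hydroboration of an alkyne by a free monomeric borane, boron and hydrogen adding to one side over four centres. In the drawn product `COC(=O)OC/[CH:4]=[CH:7]/[B:2](C)C`, B2 stands on the terminal carbon C7 and the former H2 on the inner carbon C4, and boron again has three neighbours, the two methyl carbons and C7. Two bonds therefore form, C7-B2 and C4-H2, and one breaks, B2-H2. C7-C4 is drawn triple on the left and double on the right. Four atoms carry all of these changes: C4, C7, B2 and H2. Two things are open: the place of the transition state on the path, and the sequence in which these bonds change.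

The setting, unless another is named: electronic energy, B3LYP-D3(BJ)/def2-SVP, the gas phase, with a barrier measured from the complex of the two partners. By bond order is meant the Wiberg bond order in the IAO basis, by charge the IAO charge. Around B2, the atoms to look at are C7 and H2: the point at 25% of the stretch of the path in which the bonds change has an electronic energy at B3LYP-D3(BJ)/def2-SVP in the gas phase of 5.4 kcal/mol above the complex of the two partners, with 1.89 Å for C7-B2 (bond order 0.43), 2.06 Å for C4-H2 (0.05), 1.23 Å for B2-H2 (0.85). Where does the transition state lie? The transition state is reached at 31% of the stretch of the path in which the bonds change. How far have the three bonds changed there? At the transition state the three forming and breaking bonds stand, on average, at 25% of their change in bond order; under 40% counts as early and over 60% as late, so it is early; the per cent of the stretch measures something else, the place on the way. In the calculation, the step has a barrier that comes to 5.7 kcal/mol above the complex of the two partners, in electronic energy at B3LYP-D3(BJ)/def2-SVP in the gas phase. Computed alongside it is a barrier that comes to 5.7 kcal/mol above the complex of the two partners, in electronic energy at ωB97M-V/def2-TZVP//B3LYP-D3(BJ)/def2-SVP in the gas phase.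

Which of the two new bonds has come further at the transition state? C7-B2 is further along than C4-H2 at the transition state. And how does B2-H2 stand against C7-B2 there? At the transition state, B2-H2 is less advanced than C7-B2. Do the bonds change together or one after the other? Along the path C4-H2 lags behind C7-B2. At what place on the path is each bond half changed? C7-B2 is half changed at 33% of the stretch of the path in which the bonds change, B2-H2 is half changed at 47% of that stretch, and C4-H2 is half changed at 49% of that stretch.

The atom to look at next is H2: the point at 98% of the stretch of the path in which the bonds change has an electronic energy at B3LYP-D3(BJ)/def2-SVP in the gas phase of 31.8 kcal/mol below the complex of the two partners, with 1.57 Å for C7-B2 (bond order 0.97), 1.11 Å for C4-H2 (0.89), 2.09 Å for B2-H2 (0.04). The path goes on beyond the point at 98% of that stretch: the energy there is still 19.0 kcal/mol above the minimum at the product end of the path. For the whole step, the calculation finds a -50.8 kcal/mol reaction energy between the minima at the two ends of the path, in electronic energy at B3LYP-D3(BJ)/def2-SVP in the gas phase.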